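`C[N+:7](=[CH2:4])[C-:2](C(F)(F)F)[C:8](C(F)F)=[O:9]>>C[N:7]1[CH2:4][O:9][C:8](C(F)F)=[C:2]1C(F)(F)F`

`CCC[C:8]([C-:2](C(F)(F)F)[N+:7](C)=[CH2:4])=[O:9]>>CCC[C:8]1=[C:2](C(F)(F)F)[N:7](C)[CH2:4][O:9]1`

The two reactions drawn here belong to one class: read from left to right, each is a ring closure of an acyl azomethine ylide to a 4-oxazoline.

Both reactions start from the same core, and the difluoromethyl member and the propyl member share every reacting atom. In each starting molecule, N7 carries a positive charge, a methyl group and a double bond to the methylene carbon C4. N7 is also bonded to C2, which carries the negative charge and a trifluoromethyl group. C2 is bonded to the carbonyl carbon C8, and C8 is double-bonded to the oxygen O9. In both members the new bond is C4-O9, and no bond breaks outright in the drawing. N7-C4 drops to a single bond, C8-O9 drops to a single bond, and C2-C8 rises to a double bond. The one group that changes stands on C8: a difluoromethyl group in the difluoromethyl member, a propyl group in the propyl member. C8 takes on no new neighbour, and it sits next to O9, the atom that gains the new bond. Each product is a neutral five-membered ring of N7, C4, O9, C8 and C2, with the methyl group still on N7 and the trifluoromethyl group still on C2.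

No structure is optimised anew for the other kind of energy: geometries and harmonic frequencies are those of B3LYP-D3(BJ)/def2-SVP; both members' barriers are counted from the reactant at its lowest located minimum; the barriers are given at B3LYP-D3(BJ)/def2-SVP, in the gas phase, all of them; gaps of 1.0 kcal/mol or less are left uncalled; a zero-point-corrected energy holds the electronic energy and the zero-point energy of the harmonic vibrations. In electronic energy the calculation gives 5.6 kcal/mol for the difluoromethyl member and 3.5 kcal/mol for the propyl member; the gap is 2.1 kcal/mol, and the lower barrier is the propyl member's. The difluoromethyl member's barrier stands at 5.3 kcal/mol and the propyl member's at 3.2 kcal/mol in the zero-point-corrected energy; the propyl member's is the lower by 2.1 kcal/mol. With the change of the kind of energy the difluoromethyl member's barrier moves by -0.3 kcal/mol and the propyl member's by -0.3 kcal/mol: taken as the propyl member's barrier less the difluoromethyl member's, the gap is -2.1 kcal/mol before the change and after, the same to the tenth. Across 30 counted pairs of 33 reactions in this class, a barrier's move has a median size of 0.2 kcal/mol, a gap's move one of 0.1 kcal/mol, and eight of ten gaps move by no more than 0.1 kcal/mol; 16 of the pairs have a gap that is called in electronic energy: in the zero-point-corrected energy the order is kept in 16 of these, turned round in none and too close to call in none; this pair is one of those counted. As for a further pair of this class, the estimate of the gap in the zero-point-corrected energy is the gap in electronic energy, to within 0.1 kcal/mol in eight cases of ten; a barrier by itself moves by 0.2 kcal/mol in the median, at least twice as far as a gap (0.1 kcal/mol); these numbers are on the change of the kind of energy alone, not on how true the harmonic treatment is. This pair's gap moves by 0.0 kcal/mol, within the allowance of 0.1 kcal/mol; and the order stands: the lower barrier is the propyl member's in electronic energy and in the zero-point-corrected energy.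

How often such an estimate holds was counted on some computed cases of the class; for further cases it may hold less often.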